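The bonds to be made and broken are read from `c1ccc([N-:6][N+:5]#[CH:8])cc1.c1coc([C:3]#[N:9])n1>>c1ccc(-[n:6]2[n:5][cH:8][n:9][c:3]2-c2ncco2)cc1`: C8-N9 and N6-C3 have to form, nothing has to break outright, and C8-N5 and N9-C3 each have to give up their drawn triple bond. As drawn, from left to right, this step is a 1,3-dipolar cycloaddition of a nitrile imine to a nitrile. One partner, `c1ccc([N-:6][N+:5]#[CH:8])cc1`, offers a chain of three atoms. At one end of that chain stands C8, which bears a single hydrogen and is joined to N5 by the triple bond. N5, in the middle, carries the formal positive charge and has no substituent. At the other end stands N6, which carries the formal negative charge and bears the phenyl ring. The other partner, `c1coc([C:3]#[N:9])n1`, offers its cyano group. The carbon of that group, C3, is attached to the oxazole ring, at the ring carbon flanked by the ring oxygen and the ring nitrogen. The nitrogen of the group, N9, is terminal and has no substituent. Each end of the chain meets one end of the cyano group: C8 pairs with N9, and N6 pairs with C3. Two molecules become one, and every atom of both partners stays in the product. The product, `c1ccc(-[n:6]2[n:5][cH:8][n:9][c:3]2-c2ncco2)cc1`, holds a new five-membered triazole ring. C8-N9 and N6-C3 are its new bonds, and C8-N5 and N9-C3 now stand in it as ring bonds. On this ring, C8 bears the hydrogen, N6 the phenyl ring and C3 the oxazole ring, while N5 and N9 bear no substituent. The geometries come from B3LYP-D3(BJ)/def2-SVP; the barriers, electronic energies in the gas phase, count from the separated molecules. This step's barrier reads 10.6 kcal/mol at B3LYP/def2-SVP and 3.8 kcal/mol at B3LYP-D3(BJ)/def2-SVP, a move by -6.8 kcal/mol. Eight of ten of the 32 steps of its class computed alike show a move between -6.8 kcal/mol and -4.6 kcal/mol, with a median of -5.5 kcal/mol: this step lies at the lower edge of that span. A next step of this class computed alike: its barrier at B3LYP/def2-SVP plus the class's median, give or take 1.3 kcal/mol, is what to expect at B3LYP-D3(BJ)/def2-SVP: it held in eight of ten or more of these steps. For this step the sum is 5.1 kcal/mol and the barrier at B3LYP-D3(BJ)/def2-SVP 3.8 kcal/mol: 1.3 kcal/mol apart, within the allowance; without the median added the miss is 6.8 kcal/mol; this step is one of the 32 steps counted.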